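`C[BH-:6](C)[N+:9](c1cccc(Cl)c1)=[CH2:5]>>C[B:6](C)[N:9](c1cccc(Cl)c1)[CH3:5]`

`C[BH-:6](C)[N+:9](C1CC1)=[CH2:5]>>C[B:6](C)[N:9](C1CC1)[CH3:5]`

The two reactions shown share their class: either one, taken from left to right as drawn, is a hydride shift from boron to carbon in the Lewis adduct of a borane and an imine.

Both the 3-chlorophenyl member and the cyclopropyl member have the same reacting atoms: B6, H6, C5 and N9. On the left-hand side of each reaction stands the adduct, in which B6 carries two methyl groups and H6 and is bonded to N9, and N9 is joined by a double bond to the methylene carbon C5; B6 is drawn with a formal negative charge, N9 with a formal positive one. On the right-hand side stands a neutral molecule: B6 bears its two methyl groups and N9, and C5 is a methyl carbon on N9. The right-hand side has the H6-C5 bond, which the left-hand side lacks, and the B6-H6 bond is gone; C5-N9 drops to a single bond. The one group that changes from member to member is the group on N9: a 3-chlorophenyl group in the 3-chlorophenyl member, a cyclopropyl group in the cyclopropyl member. On both sides it is bonded through a ring carbon directly to N9, an atom whose bonds change, and it stands one atom away from B6 and from C5. The chlorine of the 3-chlorophenyl group stands at the meta position of the ring, further off.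

Two reaction energies within 1.0 kcal/mol of each other are too close to call; otherwise the more negative one is named as the lower; either member's reaction energy is a difference between the reactant and the product, each at its lowest located minimum: right-hand side less left-hand side; what is compared throughout is the electronic reaction energy in the gas phase; the four numbers rest on the structures optimised at B3LYP-D3(BJ)/def2-SVP.

Taken at M06-2X/def2-TZVP, the reaction energy is -38.5 kcal/mol in the 3-chlorophenyl member's case and -36.8 kcal/mol in the cyclopropyl member's: the 3-chlorophenyl member is lower in reaction energy by 1.7 kcal/mol.

The 3-chlorophenyl member has a reaction energy of -38.5 kcal/mol at ωB97M-V/def2-TZVP, the cyclopropyl member one of -36.9 kcal/mol; the 3-chlorophenyl member's reaction energy is the lower of the two, by 1.6 kcal/mol.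

On paper, the cyclopropyl member's reaction forwards and the 3-chlorophenyl member's backwards add up to an exchange, whose energy is the cyclopropyl member's reaction energy less the 3-chlorophenyl member's.

Between M06-2X/def2-TZVP and ωB97M-V/def2-TZVP the shifts in reaction energy are 0.0 kcal/mol for the 3-chlorophenyl member, -0.1 kcal/mol for the cyclopropyl member; the difference between the two changes by 0.1 kcal/mol, from +1.7 kcal/mol to +1.6 kcal/mol.

For 115 pairs from 80 reactions of the class, signs aside, the median is 0.6 kcal/mol for a reaction energy's shift and 0.2 kcal/mol for a difference's change, and 0.4 kcal/mol bounds the change in eight pairs out of ten; of 82 pairs with a lower member at M06-2X/def2-TZVP, that member is still the lower at ωB97M-V/def2-TZVP in 78, the other one in none, and the call is too close in 4; that count includes this pair.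

Given a further pair from this class, no correction is applied: the difference at M06-2X/def2-TZVP is taken over at ωB97M-V/def2-TZVP, and eight times out of ten that misses by 0.4 kcal/mol or less; the ranking is kept in 78 of 82 ranked pairs; single reaction energies are shifted at least twice as much, 0.6 kcal/mol against 0.2 kcal/mol in the median; the accuracy of either level is not what these counts test.

This pair: a change of 0.1 kcal/mol in the difference, within the 0.4 kcal/mol that covers eight pairs in ten; the ranking is the same both times: the 3-chlorophenyl member lies lower at M06-2X/def2-TZVP and at ωB97M-V/def2-TZVP.

How often such an estimate holds was counted on some computed cases of the class; for further cases it may hold less often.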